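Which bonds between the labelled atoms have to be made and broken in `Fc1ccc([C:6]#[N+:2][CH2-:4])cc1.C[C@@H](Br)[CH:8]=[O:1]>>C[C@@H](Br)[C@@H:8]1[C:6](c2ccc(F)cc2)=[N:2][CH2:4][O:1]1`, and what stands at each reacting atom?

As drawn, from left to right, this step is a 1,3-dipolar cycloaddition of a nitrile ylide to a carbonyl group.

C6-C8 and C4-O1 are the two bonds to be made. C8-O1 drops to a single bond, and no bond breaks outright. Two molecules stand on the left side. The first is the nitrile ylide, a chain of three atoms in the order C6, N2, C4. Its nitrogen, N2, bears the formal positive charge and is triply bonded to the carbon C6, which also carries a para-fluorophenyl ring. C4 is the methylene end of the chain and bears the formal negative charge. The second molecule is an aldehyde. Its carbonyl carbon, C8, carries one hydrogen and is double-bonded to the oxygen O1. The remaining substituent on C8 is a carbon bearing bromine, a methyl group and a hydrogen, drawn with a defined configuration. The right side holds one neutral molecule, with a five-membered ring made up of O1, C4, N2, C6 and C8. In that ring C4 is a methylene carbon between N2 and O1. C6 bears the para-fluorophenyl ring and is double-bonded to N2, an imine link in place of the triple bond of the ylide. C8 is a new stereocentre, drawn with a defined configuration, and bears a hydrogen and the bromoethyl side chain.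

Each reaction energy is taken between the separate, relaxed molecules of the two sides; the comparison is of electronic energies in the gas phase; only the level of the energy changes: the geometries are those of B3LYP-D3(BJ)/def2-SVP. For this step the calculation gives a reaction energy of -48.7 kcal/mol at B3LYP/def2-SVP and of -57.0 kcal/mol at B3LYP-D3(BJ)/def2-SVP: the reaction energy shifts by -8.3 kcal/mol. Within the class, over 51 counted steps, the shift has its median at -7.0 kcal/mol; -8.4 kcal/mol to -4.8 kcal/mol holds eight of ten; this step is among those counted and lies inside that span. For a further step in this class, the estimate of the reaction energy at B3LYP-D3(BJ)/def2-SVP is the value at B3LYP/def2-SVP less 7.0 kcal/mol; the margin is 2.2 kcal/mol (how far the span above reaches from its median); it is the shift's spread that the margin measures: how near either level comes to the true value is another matter. For this step the rule yields -48.7 kcal/mol less 7.0 kcal/mol, that is -55.7 kcal/mol; at B3LYP-D3(BJ)/def2-SVP the calculation gives -57.0 kcal/mol, 1.3 kcal/mol away, inside the margin.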